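Look at what sits on the reacting atoms in `CCC/[C:6](=[N:9]\C)[N-:8][N+:2]#[C:7]c1ccccc1>>CCC[c:6]1[n:9](C)[c:7](-c2ccccc2)[n:2][n:8]1`. C6 carries a propyl group and is double-bonded to N9, and N9 carries a methyl group. C6 also holds N8, which bears the negative charge. N8 is bonded to N2, which bears the positive charge, and N2 is triple-bonded to C7, which carries a phenyl group. What has to happen? The bond that forms is C7-N9. In the product, C6, N9, C7, N2 and N8 make a five-membered ring. With the ring drawn in localised bonds, C6-N9 drops to a single bond, N2-C7 drops to a double bond and N8-C6 rises to a double bond. As drawn, from left to right, this step is a ring closure of an N-imidoyl nitrile imine to a 4H-1,2,4-triazole.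

Where do the structures come from? The reactant, the product and the saddle point between them were optimised at B3LYP-D3(BJ)/def2-SVP, and each other level you meet today is a single point on those geometries. Here the level is B3LYP-D3(BJ)/def2-SVP in the gas phase, energies are told in electronic energy and a barrier is measured from the reactant at its lowest located minimum, save where something else is named. That leaves you two open questions. How high is the barrier at each level, and what does the reaction energy come to?

Begin with the barrier. For the optimised saddle point, the calculation arrives at a barrier of 4.7 kcal/mol at B3LYP-D3(BJ)/def2-SVP in the gas phase, in electronic energy, above the reactant at its lowest located minimum. Keep the geometries and change the level, and you get a barrier of 5.3 kcal/mol at M06-2X/6-31G(d)//B3LYP-D3(BJ)/def2-SVP in the gas phase, in electronic energy, above the reactant at its lowest located minimum. The next entry in your notes is a barrier of 4.3 kcal/mol at PBE0-D3(BJ)/def2-TZVP//B3LYP-D3(BJ)/def2-SVP in the gas phase, in electronic energy, above the reactant at its lowest located minimum. After that you write down a barrier of 3.6 kcal/mol at ωB97M-V/def2-TZVP//B3LYP-D3(BJ)/def2-SVP in the gas phase, in electronic energy, above the reactant at its lowest located minimum. The final pair shares a name and differs in basis set: you have a barrier of 4.8 kcal/mol at ωB97X-D/def2-SVP//B3LYP-D3(BJ)/def2-SVP in the gas phase, in electronic energy, above the reactant at its lowest located minimum, and you have a barrier of 4.3 kcal/mol at ωB97X-D/6-311+G(d,p)//B3LYP-D3(BJ)/def2-SVP in the gas phase, in electronic energy, above the reactant at its lowest located minimum.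

Now the reaction energies, in the same order. The optimised minima give a reaction energy of -55.3 kcal/mol at B3LYP-D3(BJ)/def2-SVP in the gas phase, in electronic energy, between the reactant and the product, each at its lowest located minimum. The next two entries are a reaction energy of -62.9 kcal/mol at M06-2X/6-31G(d)//B3LYP-D3(BJ)/def2-SVP in the gas phase, in electronic energy, between the reactant and the product, each at its lowest located minimum and a reaction energy of -60.2 kcal/mol at PBE0-D3(BJ)/def2-TZVP//B3LYP-D3(BJ)/def2-SVP in the gas phase, in electronic energy, between the reactant and the product, each at its lowest located minimum. Then you note a reaction energy of -63.7 kcal/mol at ωB97M-V/def2-TZVP//B3LYP-D3(BJ)/def2-SVP in the gas phase, in electronic energy, between the reactant and the product, each at its lowest located minimum and a reaction energy of -63.5 kcal/mol at ωB97X-D/def2-SVP//B3LYP-D3(BJ)/def2-SVP in the gas phase, in electronic energy, between the reactant and the product, each at its lowest located minimum. The list closes with a reaction energy of -62.6 kcal/mol at ωB97X-D/6-311+G(d,p)//B3LYP-D3(BJ)/def2-SVP in the gas phase, in electronic energy, between the reactant and the product, each at its lowest located minimum.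

How far does each barrier stand from the one at the geometry's own level? Go through the levels once again. Set against B3LYP-D3(BJ)/def2-SVP, M06-2X/6-31G(d)//B3LYP-D3(BJ)/def2-SVP moves the barrier, counted from the reactant at its lowest located minimum, by 0.6 kcal/mol: the two values count as about the same; both barriers are in electronic energy in the gas phase. Next, set against B3LYP-D3(BJ)/def2-SVP, PBE0-D3(BJ)/def2-TZVP//B3LYP-D3(BJ)/def2-SVP moves the barrier, counted from the reactant at its lowest located minimum, by 0.4 kcal/mol: the two values count as about the same; both barriers are in electronic energy in the gas phase. Then, set against B3LYP-D3(BJ)/def2-SVP, ωB97X-D/def2-SVP//B3LYP-D3(BJ)/def2-SVP moves the barrier, counted from the reactant at its lowest located minimum, by 0.1 kcal/mol: the two values count as about the same; both barriers are in electronic energy in the gas phase. And for the final entry, set against B3LYP-D3(BJ)/def2-SVP, ωB97X-D/6-311+G(d,p)//B3LYP-D3(BJ)/def2-SVP moves the barrier, counted from the reactant at its lowest located minimum, by 0.4 kcal/mol: the two values count as about the same; both barriers are in electronic energy in the gas phase.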